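In `COC1=[CH:3][C@:1]2(CO)[N:5]=[N:6][C@H:7]1[N:9]=[N:10]2>>COc1[cH:7][n:6][n:5][c:1](CO)[cH:3]1.[N:9]#[N:10]`, C1 carries a hydroxymethyl group and C7 a hydrogen atom, and the ring carbon bonded to C7 carries a methoxy group and a double bond to C3, which bears a hydrogen atom. As drawn, from left to right, this step is a retro-Diels-Alder loss of dinitrogen from the bicyclic adduct of an azine and an alkyne. The reactant `COC1=[CH:3][C@:1]2(CO)[N:5]=[N:6][C@H:7]1[N:9]=[N:10]2` is drawn as a bicycle with C1 and C7 at its bridgeheads. Three bridges of two atoms each join these carbons: N5 and N6, N10 and N9, and C3 with the methoxy-bearing carbon, each pair joined by a double bond. On the other side stand two molecules. The azine `COc1[cH:7][n:6][n:5][c:1](CO)[cH:3]1` is a six-membered ring with two adjacent nitrogen atoms. Dinitrogen `[N:9]#[N:10]` consists of N9 and N10. The drawing shows C1-N10 and N9-C7 as the bonds that break, and it links no two atoms that were unbonded in the reactant. N10-N9 is double in the reactant and triple in dinitrogen. One valence drawing of the azine has C1-N5 and C7-N6 as double bonds and N6-N5 as a single bond, the reverse of their orders in the reactant. All energies are electronic energies in the gas phase; reaction energies are differences between the separate, relaxed molecules of the two sides; one set of geometries, optimised at B3LYP-D3(BJ)/def2-SVP, serves both levels. This step's reaction energy reads -62.6 kcal/mol at B3LYP-D3(BJ)/def2-SVP and -66.7 kcal/mol at B3LYP-D3(BJ)/def2-TZVP, a shift of -4.1 kcal/mol. Among the 54 steps counted for this class, the shift has a median of -4.2 kcal/mol, eight of ten from -4.8 kcal/mol to -4.0 kcal/mol; among those counted, this step lies inside that span. As to a further step of the class, take 4.2 kcal/mol off its reaction energy at B3LYP-D3(BJ)/def2-SVP to estimate the one at B3LYP-D3(BJ)/def2-TZVP; 0.6 kcal/mol is the margin (how far that span reaches from its median); the margin is on the shift between the two levels alone, not on how accurate either level is. On this step: -62.6 kcal/mol less 4.2 kcal/mol gives -66.8 kcal/mol; at B3LYP-D3(BJ)/def2-TZVP the calculation gives -66.7 kcal/mol, 0.1 kcal/mol away, inside the margin; the rule aside, 4.1 kcal/mol separates the value at B3LYP-D3(BJ)/def2-SVP from the value at B3LYP-D3(BJ)/def2-TZVP.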